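`C[BH-:5](C)[N+:4](c1cccc(Cl)c1)=[CH2:8]>>C[B:5](C)[N:4](c1cccc(Cl)c1)[CH3:8]`.

`C[Si](C)(C)C[N+:4]([BH-:5](C)C)=[CH2:8]>>C[Si](C)(C)C[N:4]([B:5](C)C)[CH3:8]`.

As drawn, from left to right, either reaction is a hydride shift from boron to carbon in the Lewis adduct of a borane and an imine.

The single change between the two structures is the group on N4: a benzene ring with one chlorine in the 3-chlorophenyl member, and a methylene carbon bearing a silicon atom with three methyl groups in the (trimethylsilyl)methyl member. In the 3-chlorophenyl member, a ring carbon is bonded directly to N4 and the chlorine stands meta to that carbon. Each reactant is a neutral molecule with a formal positive charge on N4 and a formal negative charge on B5. B5 carries two methyl groups and the hydrogen H5, and N4 is bonded to B5 and double-bonded to the methylene carbon C8. The same bonds change in both members: H5-C8 forms and B5-H5 breaks, while C8-N4 drops to a single bond. The varied group is therefore attached to N4, and N4 is bonded to both B5 and C8, the two atoms that hold H5 in the reactant and in the product. Each product has a neutral, three-coordinate boron B5 that keeps its two methyl groups and its bond to N4. C8 is now a methyl group on N4, and the varied group stays in place.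

The numbers compared are barriers at B3LYP-D3(BJ)/def2-SVP in the gas phase; the two barriers have the same kind of zero: the reactant at its lowest located minimum; a gap is called only where it is larger than 1.0 kcal/mol; the geometries come from B3LYP-D3(BJ)/def2-SVP for both kinds of energy, the harmonic frequencies from the same level; for the free energies every molecule counts as an ideal gas at 1 atm and 298.15 K. In electronic energy one finds a barrier of 24.6 kcal/mol for the 3-chlorophenyl member and of 29.5 kcal/mol for the (trimethylsilyl)methyl member, a gap of 4.9 kcal/mol with the 3-chlorophenyl member as the lower. In free energy, the 3-chlorophenyl member has a barrier of 22.5 kcal/mol and the (trimethylsilyl)methyl member one of 28.4 kcal/mol, a gap of 5.9 kcal/mol with the 3-chlorophenyl member as the lower. The change from electronic energy to free energy moves the 3-chlorophenyl member's barrier by -2.1 kcal/mol and the (trimethylsilyl)methyl member's by -1.1 kcal/mol; taken as the (trimethylsilyl)methyl member's barrier less the 3-chlorophenyl member's, the gap is +4.9 kcal/mol in electronic energy and +5.9 kcal/mol in free energy, a move of 1.0 kcal/mol. With 115 pairs of 80 reactions of this class counted, a barrier's move has a median size of 0.7 kcal/mol, a gap's move one of 0.6 kcal/mol, and eight of ten gaps move by no more than 1.3 kcal/mol; where the gap is called in electronic energy, in 75 pairs, the order holds in free energy in 66, turns in none and is too close to call in 9; this pair is among those counted. Where a further pair of the class comes in, the gap in electronic energy stands for the gap in free energy, give or take 1.3 kcal/mol in eight cases of ten; a single barrier moves further, though by less than twice as much: 0.7 kcal/mol in the median against 0.6 kcal/mol; these numbers leave aside how near the harmonic treatment comes to the truth. This pair's gap moves by 1.0 kcal/mol, within the allowance of 1.3 kcal/mol; the 3-chlorophenyl member has the lower barrier in electronic energy and in free energy alike: the order holds.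

How often such an estimate holds was counted on some computed cases of the class; for further cases it may hold less often.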